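Let us write the step on the board: `COC(=O)[CH:8]=[N+:9]=[N-:3].C[C:7]#[C:1]C=O>>COC(=O)[C@H:8]1[N:9]=[N:3][C:7](C)=[C:1]1C=O`. Right away the forecaster thought of a class of reaction. As drawn, from left to right, this step is a 1,3-dipolar cycloaddition of a diazo compound to an alkyne. Partner A is `COC(=O)[CH:8]=[N+:9]=[N-:3]`, which bears N3, C8 and N9, and partner B is `C[C:7]#[C:1]C=O`, which bears C1 and C7.

Let us read the drawing slowly. C8 carries the ester group, N9 stands between C8 and N3, C1 carries the aldehyde group and C7 carries the methyl group. C8 joins C1 and N3 joins C7, so the two new bonds close a five-membered ring in the product.

The forecaster reasoned that the aldehyde group would pull down the empty orbital of the alkyne and concentrate it on C7. It also reasoned that C8 would be the nucleophilic end of partner A. The drawing pairs C8 with C1 instead, and to the forecaster that pairing looked less favourable for a strongly uneven formation of the two bonds. The forecaster expected N3-C7 to be the more developed bond at the transition state. It therefore expected C8-C1 to be the longer of the two. The forecaster argued that the ester group should deactivate partner A somewhat, while the aldehyde group should activate partner B strongly. From that balance the forecaster guessed a value for the barrier above the complex of the two partners. The forecaster concluded that such a barrier and long forming bonds should mean an early transition state.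

Now we turn to the calculation, and we begin with the carbon-carbon bond on the board. The optimised path has C8-C1 measuring 1.49 Å at the product end of the path and C8-C1 measuring 2.21 Å at the transition state. The forecast of 2.40 Å for C8-C1 proved 0.19 Å too long. Then N3-C7: the same path has N3-C7 measuring 1.44 Å at the product end of the path and N3-C7 measuring 2.28 Å at the transition state. The forecast of 2.25 Å for N3-C7 proved 0.03 Å too short, which counts as a hit.

How far have the bonds come at that point? Bond orders are Wiberg bond orders in the IAO basis and charges are IAO charges, at B3LYP-D3(BJ)/def2-SVP. The two forming bonds show a bond order of 0.32 for C8-C1 at the transition state and a bond order of 0.27 for N3-C7. C8-C1 stands at 32% of its change in bond order, and N3-C7 stands at 25% of its change in bond order. The forecast that N3-C7 would be the more developed bond, and C8-C1 the longer of the two, did not hold. The two forming bonds have made 28% of their change in bond order on average. Within the partners we read a bond order of 1.26 for C8-N9, a bond order of 2.36 for C1-C7 and a bond order of 2.32 for N9-N3. The calculation adds a synchronicity of 0.87 at the transition state. On the look of this saddle point, the blind forecast that the transition state would be early holds: this is an early transition state. Along the path the bonds change in one stage.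

Let us draw two arrows between the frontier orbitals of the partners. The gap from the HOMO of partner B to the LUMO of partner A at B3LYP-D3(BJ)/def2-SVP, 5.3 eV, is larger than the gap from the HOMO of partner A to the LUMO of partner B at B3LYP-D3(BJ)/def2-SVP, 5.0 eV. We can also follow the charge between the two molecules. Partner A has given up 0.10 e of charge at the transition state, and partner B has taken up 0.10 e of charge at the transition state.

Energies come last on our board. The setting, unless another is named: electronic energy, ωB97M-V/def2-TZVP//B3LYP-D3(BJ)/def2-SVP, the gas phase, with a barrier measured from the complex of the two partners. We ask first what it costs to bend each partner. The electronic distortion energy of partner A at B3LYP-D3(BJ)/def2-SVP in the gas phase, 20.7 kcal/mol, is larger than that of partner B, 11.6 kcal/mol. Then comes an electronic interaction energy of -19.5 kcal/mol between the two distorted partners at the transition state at B3LYP-D3(BJ)/def2-SVP in the gas phase. For the whole step we write down a reaction energy of -44.9 kcal/mol in electronic energy between the minima at the two ends of the path at ωB97M-V/def2-TZVP//B3LYP-D3(BJ)/def2-SVP in the gas phase. Counted from the separated molecules, the computed path has a barrier of 12.9 kcal/mol in electronic energy above the separated molecules at B3LYP-D3(BJ)/def2-SVP in the gas phase. The number we have been waiting for is a barrier of 23.7 kcal/mol in electronic energy above the complex of the two partners at ωB97M-V/def2-TZVP//B3LYP-D3(BJ)/def2-SVP in the gas phase. The blind forecast of 13.0 kcal/mol for the barrier in electronic energy above the complex of the two partners at ωB97M-V/def2-TZVP//B3LYP-D3(BJ)/def2-SVP in the gas phase proved 10.7 kcal/mol too low.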